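A: Read the reactant, `[H]/[N:4]=[CH:6]/C[C:2](C)([OH:9])[CH:1](C)O`, group by group. C2 bears a methyl group, a hydroxyl group made of O9 and H9, a methylene group and C1. C1 carries a methyl group and a hydroxyl group of its own. The methylene group links C2 to the imine carbon C6, which is doubly bonded to N4.

B: And the product, `C[CH:1](O)[CH:6](C[C:2](C)=[O:9])[NH2:4]`?

A: There C1 is bonded to C6, N4 is a primary amine nitrogen that holds the former H9, and C2 is a ketone carbon. Two bonds form: C1-C6 forms and N4-H9 forms. Two bonds break: C1-C2 breaks and O9-H9 breaks. In addition, C2-O9 rises to a double bond and C6-N4 drops to a single bond.

B: Does the methylene group keep both of its carbon neighbours?

A: Yes, it is bonded to C2 and to C6 in the reactant and in the product alike.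

B: Which ring do the reacting atoms draw?

A: C1, C6, N4, H9, O9 and C2 form a ring of six atoms at the transition state.

B: What would one expect before any number?

A: The forecaster reasoned that the carbon shift would be the hard part. The forecaster judged the breaking carbon-carbon bond to be a strong single bond, and it thought that the transition state would get scant conjugative help. It thought that the hydroxyl and methyl groups on C1 could steady a partly charged carbon. From this the forecaster inferred its value for the barrier.

B: And the proton?

A: The forecaster argued that nitrogen would be a good base and that alkoxide character on O9 would weaken the breaking carbon-carbon bond. It expected the proton transfer to run ahead of the carbon reorganisation, so H9 should sit closer to N4 than to O9. It expected O9-H9 to be more completely broken than N4-H9 would be formed.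

B: Now the saddle point. How long are the four bonds there?

A: The calculation gives C1-C6 at 2.53 Å and N4-H9 at 1.04 Å and C1-C2 at 2.13 Å and O9-H9 at 1.78 Å at the transition state.

B: On the new bond to nitrogen: the forecast of 1.20 Å for N4-H9 was 0.16 Å too long. On the old bond to oxygen: the forecast of 1.30 Å for O9-H9 was 0.48 Å too short.

A: A convention is needed next: by bond order is meant the Wiberg bond order in the IAO basis, by charge the IAO charge, at B3LYP-D3(BJ)/def2-SVP on the data set's geometries. On the proton: O9-H9 has made 88% of its change in bond order at the transition state, and N4-H9 has made 85% of its change in bond order.

B: On these two bonds: the blind forecast that O9-H9 would be further along than N4-H9 at the transition state does not hold: O9-H9 and N4-H9 are about equally far along at the transition state. And the carbon skeleton?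

A: In the carbon part, C1-C2 has made 55% of its change in bond order at the transition state, and C1-C6 has made 22% of its change in bond order. Set against the proton, at the transition state, N4-H9 is further along than C1-C2. The two bonds that change their order show a C2-O9 bond order of 1.46 at the transition state and a C6-N4 bond order of 1.47.

B: How much charge does the migrating carbon carry, and how much the two heteroatoms?

A: The calculation gives C1 with a charge of -0.05 e, beside O9 with a charge of -0.57 e and N4 with a charge of -0.38 e.

B: Which side does the saddle point look like?

A: The four forming and breaking bonds have made 63% of their change in bond order on average, and the transition state is late.

B: How high is the barrier?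

A: The convention for the energies comes in here: barriers are counted from the reactant as the data set optimised it on its own; unless something else is named they are given in electronic energy, in the gas phase, at B3LYP-D3/TZVP. The RGD1 data set reports no path followed from this saddle point at a DFT level; it assigned the saddle point to this reaction with a trained classifier; the energies, at B3LYP-D3/TZVP, are the set's own, and the bond orders and charges are ours, at B3LYP-D3(BJ)/def2-SVP on the set's geometries. For this step the calculation gives a 60.5 kcal/mol barrier in electronic energy at B3LYP-D3/TZVP in the gas phase (above the reactant as the data set optimised it on its own).

B: On the barrier: the blind forecast of 40.0 kcal/mol for the barrier in electronic energy at B3LYP-D3/TZVP in the gas phase (above the reactant as the data set optimised it on its own) was 20.5 kcal/mol too low. How do the two sides compare?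

A: The calculation gives a reaction energy of -9.5 kcal/mol in electronic energy at B3LYP-D3/TZVP in the gas phase (between the molecules of the two sides, each as the data set optimised it on its own). For the way back it gives a reverse barrier in electronic energy at B3LYP-D3/TZVP in the gas phase (above the product as the data set optimised it on its own) that comes to 70.0 kcal/mol.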